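The reactant end of the path holds the two molecules on the left of `O=[N+]([O-])c1cccc([C:4]#[N+:1][O-:9])c1.C[C:5]1=[CH:2]C1>>C[C@@:5]12C[C@@H:2]1[O:9][N:1]=[C:4]2c1cccc([N+](=O)[O-])c1`. The step drawn here, read from left to right, is a 1,3-dipolar cycloaddition of a nitrile oxide to an alkene.

One molecule is a benzene ring with a nitro group and, meta to that group, the carbon C4. C4 is bound to N1 by a triple bond, and N1 is bound to O9; as drawn, N1 bears a positive formal charge and O9 a negative one. The other molecule, `C[C:5]1=[CH:2]C1`, is a ring of three carbon atoms. Its double bond is C5-C2, C5 bears a methyl group, C2 bears one hydrogen, and the third ring atom is a methylene group.

The right-hand side of the drawing shows what has to happen to these atoms. C4-C5 forms, and O9-C2 forms, so C4, N1, O9, C2 and C5 make up a new ring of five atoms, which shares C5-C2 with the ring of three. C5-C2 drops to a single bond. C4-N1 is drawn as a triple bond on the left and as a double bond on the right, and the formal charges on N1 and O9 are gone from the drawing. The benzene ring, the nitro group and the methyl group stand on both sides alike.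

Energies are given in electronic energy at B3LYP-D3(BJ)/def2-SVP in the gas phase, unless something else is named, and a barrier is counted from the complex of the two partners. Throughout, the bond orders are of Wiberg's kind, in the IAO basis. The atoms to watch are C4 and C5 on one side, O9 and C2 on the other: at 3% of the stretch of the path in which the bonds change the electronic energy at B3LYP-D3(BJ)/def2-SVP in the gas phase is 10.8 kcal/mol above the complex of the two partners, with C4-C5 at 2.57 Å (bond order 0.06), O9-C2 at 2.56 Å (0.06).

Where does the transition state lie? The transition state comes at 23% of the stretch of the path in which the bonds change. How high does it stand? The calculation gives a 14.5 kcal/mol barrier in electronic energy above the complex of the two partners at B3LYP-D3(BJ)/def2-SVP in the gas phase. Beside it stands a 16.5 kcal/mol barrier in electronic energy above the complex of the two partners at ωB97M-V/def2-TZVP//B3LYP-D3(BJ)/def2-SVP in the gas phase. How far have the two forming bonds come there? The two forming bonds have made 20% of their change in bond order at the transition state, on average: by that measure (under 40% early, over 60% late) it is early; where it lies on the way, in per cent of the stretch, is another measure. Along the path the bonds change in one stage.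

The pair to look at again is C4-C5 and O9-C2: at 50% of the stretch of the path in which the bonds change the electronic energy at B3LYP-D3(BJ)/def2-SVP in the gas phase is 3.2 kcal/mol above the complex of the two partners, with C4-C5 at 1.97 Å (bond order 0.63), O9-C2 at 2.14 Å (0.48). At 50% of that stretch the path is not yet at its end: the energy there lies 63.5 kcal/mol above the minimum at the product end of the path. For the whole step the calculation finds a reaction energy of -60.3 kcal/mol in electronic energy between the minima at the two ends of the path at B3LYP-D3(BJ)/def2-SVP in the gas phase. With the geometries unchanged, a better level, ωB97M-V/def2-TZVP, gives this step a reaction energy of -69.4 kcal/mol.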